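Take `CCCC[C:2](C)=[O+:8][BH3-:5]>>CCCC[C@@H:2](C)[O:8][BH2:5]`: which bonds have to be made and broken? You make H5-C2 and you break B5-H5. As drawn, from left to right, this step is a hydride shift from boron to carbon in the Lewis adduct of a borane and a carbonyl compound. What do you have on the left? One molecule, `[BH3-:5][O+:8]=[C:2](C)CCCC`: a ketone whose oxygen, O8, is bonded to boron, B5, and B5 carries three hydrogens, H5 among them. Formal charges are drawn there, plus on O8 and minus on B5. What sits on C2? A methyl group and a butyl chain, and C2-O8 is drawn as a double bond. And on the right? Again you have one molecule, `[BH2:5][O:8][C@H:2](C)CCCC`, an alkoxyborane with no formal charges. The former H5 now stands on C2, B5 has two hydrogens left, and C2-O8 drops to a single bond. C2 carries four different groups in this product, so it is a stereocentre, and the drawing shows one configuration of it. The class is one in which one molecule becomes another; a single level serves throughout, B3LYP-D3(BJ)/def2-SVP in the gas phase, for geometries and harmonic frequencies too; both reaction energies are taken between the reactant and the product, each at its lowest located minimum, the reactant side's energy being taken off the product side's; each species counts as an ideal gas at 1 atm, 298.15 K. This step's reaction energy: -31.3 kcal/mol in electronic energy, -29.0 kcal/mol in free energy; the correction is +2.3 kcal/mol. This correction is made of +2.4 kcal/mol in zero-point energy and thermal enthalpy and -0.1 kcal/mol in the entropy term. Whatever the class, over 14,077 computed steps in which one molecule becomes another, the largest with 26 non-hydrogen atoms, the corrections have their median at 0.0 kcal/mol; -1.7 kcal/mol to +2.8 kcal/mol holds four in five; where no class is known, nothing is added to the electronic reaction energy; keep a margin of 2.8 kcal/mol. Within the class, over 253 counted steps, the correction has its median at +2.8 kcal/mol; +1.7 kcal/mol to +3.7 kcal/mol holds four of five; this step lies inside that range. The reaction energy in free energy of a further step of this class is estimated by its electronic reaction energy plus 2.8 kcal/mol, the margin being 1.1 kcal/mol (how far that range reaches from its median); the margins told here describe the correction's spread, not the reaction energy's accuracy. On this step the coarser rule adds nothing: -31.3 kcal/mol against -29.0 kcal/mol computed, 2.3 kcal/mol apart, inside the coarser rule's margin of 2.8 kcal/mol. By the class's median, -31.3 kcal/mol plus 2.8 kcal/mol, the estimate for this step is -28.5 kcal/mol: a gap of 0.5 kcal/mol to the computed -29.0 kcal/mol, inside the class's margin of 1.1 kcal/mol; on this step the class's rule is the closer of the two.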